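Question: how does the computed barrier of the cycloaddition `Br[C:9]#[N+:4][O-:5].CC[C:6](C)=[CH2:1]>>CC[C@:6]1(C)[O:5][N:4]=[C:9](Br)[CH2:1]1` differ from one level of theory to another when the geometries are kept?

The bonds change in a ring of five reacting atoms at the saddle point: C1, C6, O5, N4 and C9. The bromine-bearing partner `[O-:5][N+:4]#[C:9]Br` supplies three of them in a row, C9, N4 and O5, with a formal positive charge on N4 and a formal negative charge on O5. The alkene `[CH2:1]=[C:6](C)CC` supplies the other two, the methylene end C1 and the carbon C6 that carries a methyl and an ethyl group. Two bonds form: C9-C1 is a new bond from the bromine-bearing carbon to the methylene end, and O5-C6 is a new bond from oxygen to the substituted carbon. In the same step C9-N4 drops to a double bond and C1-C6 drops to a single bond. The product is `CC[C@@:6]1(C)[CH2:1][C:9](Br)=[N:4][O:5]1`, in which C6 is a stereocentre joined to oxygen and the formal charges are gone.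

The saddle point and the minima on both sides were optimised at B3LYP-D3(BJ)/def2-SVP; every other level is a single point on those structures. What stays open is this: how high is the barrier at each level, how does the reaction energy come out, and by how much does each level shift the barrier against the level of the geometries?

The convention comes before any energy: unless something else is named, an energy here is an electronic energy at B3LYP-D3(BJ)/def2-SVP in the gas phase, and a barrier is counted from the separated molecules. For the barriers, with the saddle point and the minima on both sides kept as optimised at B3LYP-D3(BJ)/def2-SVP, the barrier in electronic energy above the separated molecules in the gas phase comes to 4.9 kcal/mol at B3LYP-D3(BJ)/def2-SVP, 2.2 kcal/mol at B3LYP-D3(BJ)/6-31G(d), 7.5 kcal/mol at PBE0-D3(BJ)/def2-TZVP, 9.3 kcal/mol at ωB97X-D/def2-SVP and 11.4 kcal/mol at ωB97X-D/def2-TZVP.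

The reaction energies are taken in the same order of levels. The geometries' own level yields a -54.2 kcal/mol reaction energy in electronic energy between the separate, relaxed molecules of the two sides at B3LYP-D3(BJ)/def2-SVP in the gas phase. With the other basis set the result is a -60.2 kcal/mol reaction energy in electronic energy between the separate, relaxed molecules of the two sides at B3LYP-D3(BJ)/6-31G(d)//B3LYP-D3(BJ)/def2-SVP in the gas phase. Next comes a -58.3 kcal/mol reaction energy in electronic energy between the separate, relaxed molecules of the two sides at PBE0-D3(BJ)/def2-TZVP//B3LYP-D3(BJ)/def2-SVP in the gas phase. The last two entries are a -60.1 kcal/mol reaction energy in electronic energy between the separate, relaxed molecules of the two sides at ωB97X-D/def2-SVP//B3LYP-D3(BJ)/def2-SVP in the gas phase and a -56.3 kcal/mol reaction energy in electronic energy between the separate, relaxed molecules of the two sides at ωB97X-D/def2-TZVP//B3LYP-D3(BJ)/def2-SVP in the gas phase.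

Now the shifts of the barrier. Set against B3LYP-D3(BJ)/def2-SVP, B3LYP-D3(BJ)/6-31G(d)//B3LYP-D3(BJ)/def2-SVP lowers the barrier, counted from the separated molecules, by 2.6 kcal/mol, both in electronic energy in the gas phase. Set against B3LYP-D3(BJ)/def2-SVP, PBE0-D3(BJ)/def2-TZVP//B3LYP-D3(BJ)/def2-SVP raises the barrier, counted from the separated molecules, by 2.6 kcal/mol, both in electronic energy in the gas phase. Set against B3LYP-D3(BJ)/def2-SVP, ωB97X-D/def2-SVP//B3LYP-D3(BJ)/def2-SVP raises the barrier, counted from the separated molecules, by 4.4 kcal/mol, both in electronic energy in the gas phase. Set against B3LYP-D3(BJ)/def2-SVP, ωB97X-D/def2-TZVP//B3LYP-D3(BJ)/def2-SVP raises the barrier, counted from the separated molecules, by 6.6 kcal/mol, both in electronic energy in the gas phase.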